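`Br/[CH:1]=[CH:5]/[CH:2]=[CH2:6].CC(C)[CH:7]=[O:8]>>CC(C)[C@@H:7]1[C@@H:1](Br)[CH:5]=[CH:2][CH2:6][O:8]1`

`Br/[CH:1]=[CH:5]/[CH:2]=[CH2:6].C1CC1[CH:7]=[O:8]>>Br[C@@H:1]1[CH:5]=[CH:2][CH2:6][O:8][C@H:7]1C1CC1`

One class holds both reactions shown: taken from left to right as drawn, either one is a hetero-Diels-Alder reaction of a diene with a heterodienophile.

The isopropyl member and the cyclopropyl member share one molecule on the left-hand side: a diene with the carbon chain C1, C5, C2, C6, double bonds at C1-C5 and C2-C6, and bromine on the terminal carbon C1. Its partner on that side is an aldehyde with the carbonyl bond C7-O8. The right-hand side of each member is a single molecule, a ring of six atoms that runs C1, C5, C2, C6, O8, C7. Two bonds form: C1-C7 joins the bromine-bearing end of the diene to the aldehyde carbon, and C6-O8 joins the methylene end of the diene to the aldehyde oxygen. C1-C5 drops to a single bond, as do C2-C6 and C7-O8, while C5-C2 rises to a double bond. The one group that is changed stands on C7: an isopropyl group in the isopropyl member, a cyclopropyl group in the cyclopropyl member. On the left-hand side it sits on the aldehyde carbon. On the right-hand side it sits on the ring carbon bonded to C1 and O8. On both sides, then, it sits directly on an atom whose bonds change.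

Either member's reaction energy is a difference between the separate, relaxed molecules of the two sides: right-hand side less left-hand side; two reaction energies within 1.0 kcal/mol of each other are too close to call; otherwise the more negative one is named as the lower; the reaction energies compared come from the single level B3LYP-D3(BJ)/def2-SVP, for the gas phase; the same structures, optimised at B3LYP-D3(BJ)/def2-SVP, are used for both kinds of energy, and the harmonic frequencies come from that level; the zero-point-corrected energy of a molecule is its electronic energy together with what its harmonic vibrations hold at absolute zero. In electronic energy the reaction energy of the isopropyl member is -27.6 kcal/mol and that of the cyclopropyl member -25.2 kcal/mol; the isopropyl member's reaction energy is the lower of the two, by 2.4 kcal/mol. For the reaction energy in the zero-point-corrected energy the calculation returns -22.1 kcal/mol for the isopropyl member and -20.0 kcal/mol for the cyclopropyl member: the isopropyl member is lower in reaction energy by 2.1 kcal/mol. Subtracting the isopropyl member's reaction energy from the cyclopropyl member's gives the energy of a formal exchange: the cyclopropyl member's reaction forwards, the isopropyl member's backwards. The shifts from electronic energy to the zero-point-corrected energy are +5.5 kcal/mol (the isopropyl member) and +5.2 kcal/mol (the cyclopropyl member); the difference was +2.4 kcal/mol and becomes +2.1 kcal/mol: a change of 0.3 kcal/mol. In this class, where 479 pairs of 470 reactions are counted, a pair's difference changes by a median of 0.2 kcal/mol, against 5.2 kcal/mol for a reaction energy alone, both as sizes; in eight pairs out of ten the change is 0.4 kcal/mol or less; a lower member is named in electronic energy in 337 pairs; in the zero-point-corrected energy that member stays lower in 329, gives way in none, and the call is too close in 8; this pair is part of that count. If the pair is a new one of this class, no correction is applied: the difference in electronic energy is taken over in the zero-point-corrected energy, and eight times out of ten that misses by 0.4 kcal/mol or less; in 329 of the 337 ranked pairs the lower member stays the same; the 0.2 kcal/mol of a difference compares with 5.2 kcal/mol for a reaction energy on its own: at least double; the 0.4 kcal/mol reflects how the differences scatter, not how accurate the harmonic treatment is. In this pair the difference changes by 0.3 kcal/mol, within the rule's 0.4 kcal/mol; the isopropyl member stays the lower member, in electronic energy and in the zero-point-corrected energy.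

How often such an estimate holds was counted on some computed cases of the class; for further cases it may hold less often.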